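I start where the forecaster started. On seeing the structures, the forecaster thought of a cycloaddition between a four-carbon unit and a two-carbon unit. I lay out the atoms before I follow that thought.

The whole change is `Br[C:2]([CH:5]=[CH2:4])=[CH2:3].C[C:9]([N+](=O)[O-])=[CH2:1]>>C[C@:9]1([N+](=O)[O-])[CH2:3][C:2](Br)=[CH:5][CH2:4][CH2:1]1`. For the names, partner A is `[CH2:4]=[CH:5][C:2](=[CH2:3])Br`, which bears C2, C3, C4 and C5, and partner B is `[CH2:1]=[C:9](C)[N+](=O)[O-]`, which bears C1 and C9. In partner A the bromine sits on C2, an inner carbon. C3 and C4 are its two methylene ends. In partner B, C9 bears the methyl group and the nitro group, and C1 is a plain methylene end. Two bonds form: C4-C1 forms, and C3-C9 forms. The ring of the product has six atoms. C5-C2 rises to a double bond. C4-C5 drops to a single bond, C2-C3 drops to a single bond, and C1-C9 drops to a single bond. That is all I can read from the drawing.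

Now the forecast. The forecaster reasoned that the nitro group makes partner B hungry for electrons. It reasoned that the bromine, placed on an inner carbon, would neither help nor hurt the barrier. The forecaster argued that the nitro group polarises the alkene so that C1 should be the better place to accept a bond. It thought that C9, carrying two groups, would be slow to bond. So one new bond was expected to be short at the saddle point, and the other was expected to be long. For the height, the forecaster assumed an electronic climb with an entropic cost on top, and it guessed a free energy from those two parts. The forecaster judged that the new bonds would still be long at the saddle point, and it concluded that the transition state should be early.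

I move to the calculation. Geometry comes before energy. I take the methylene-to-methylene contact. The optimised saddle point has a C4-C1 distance of 2.12 Å at the transition state. On that length, the forecast of 2.12 Å for C4-C1 was exactly right, which counts as a hit. Next, the contact at the carbon with two groups. Here I find a C3-C9 distance of 2.45 Å. The forecast of 2.55 Å for C3-C9 was 0.10 Å too long, which counts as a hit. Set side by side, C4-C1 at the transition state, 2.12 Å, is shorter than C3-C9, 2.45 Å. The reacting atoms form a ring of six atoms, and the arrangement is endo. The saddle point carries a single imaginary frequency of 451i cm-1.

How far have the bonds come? I need a convention here: the bond orders are of Wiberg's kind, in the IAO basis and the charges are IAO charges, at B3LYP-D3(BJ)/def2-SVP. With that fixed, C4-C1 has covered 41% of the way to its product bond order at the transition state, and C3-C9 has covered 24% of the way to its product bond order. Across both, the two forming bonds have made 33% of their change in bond order on average. As to where the saddle point lies on the way, the blind forecast that the transition state would be early holds: this is an early transition state.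

What about electron flow? I check the frontier orbitals. In the computed orbitals, the gap from the HOMO of partner B to the LUMO of partner A at B3LYP-D3(BJ)/def2-SVP, 6.8 eV, is larger than the gap from the HOMO of partner A to the LUMO of partner B at B3LYP-D3(BJ)/def2-SVP, 4.2 eV. I check the charge as well: partner A has given up 0.11 e of charge at the transition state.

Now the energies, and I fix the convention once: barriers are counted from the separated molecules; unless something else is named they are given in free energy (low modes after Grimme, 1 atm), in the gas phase, at M06-2X/def2-TZVP//B3LYP-D3(BJ)/def2-SVP. I ask what bending each partner costs. For the two fragments, the electronic distortion energy of partner B at B3LYP-D3(BJ)/def2-SVP in the gas phase, 11.1 kcal/mol, is smaller than that of partner A, 18.0 kcal/mol. Against this cost stands an electronic interaction energy of -17.8 kcal/mol between the two distorted partners at the transition state at B3LYP-D3(BJ)/def2-SVP in the gas phase. The electronic climb comes out as a barrier of 11.2 kcal/mol in electronic energy above the separated molecules at B3LYP-D3(BJ)/def2-SVP in the gas phase. The far side of the path ends with a -28.7 kcal/mol reaction energy in free energy (low modes after Grimme, 1 atm) between the separate, relaxed molecules of the two sides at M06-2X/def2-TZVP//B3LYP-D3(BJ)/def2-SVP in the gas phase. One question is left: how high is the climb in free energy? The calculation gives a barrier of 33.2 kcal/mol in free energy (low modes after Grimme, 1 atm) above the separated molecules at M06-2X/def2-TZVP//B3LYP-D3(BJ)/def2-SVP in the gas phase. For this height, the blind forecast of 26.5 kcal/mol for the barrier in free energy (low modes after Grimme, 1 atm) above the separated molecules at M06-2X/def2-TZVP//B3LYP-D3(BJ)/def2-SVP in the gas phase was 6.7 kcal/mol too low.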